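`CS[c:5]1o[cH:1][cH:2][cH:8]1.c1csc([CH:3]=[O:6])c1`

Two bonds to make, C5-C3 and C1-O6, in this drawing: `CS[c:5]1o[cH:1][cH:2][cH:8]1.c1csc([CH:3]=[O:6])c1>>CS[C@@:5]12O[C@@H:1]([CH:2]=[CH:8]1)[O:6][C@@H:3]2c1cccs1`. The step drawn here, read from left to right, is a hetero-Diels-Alder reaction of a diene with a heterodienophile.

The diene is the furan `CS[c:5]1[cH:8][cH:2][cH:1]o1`. Its ring oxygen links C5 and C1; C5 carries the methylthio group, C1 carries a hydrogen, and C2 and C8 complete the ring. The heterodienophile is the thiophene aldehyde `[O:6]=[CH:3]c1cccs1`: C3 is the aldehyde carbon, bearing a hydrogen and the thienyl ring, and O6 is its oxygen. C5-C3 joins the sulfur-bearing furan carbon to the aldehyde carbon, and C1-O6 joins the other carbon next to the ring oxygen to the aldehyde oxygen. C3-O6 drops to a single bond. In the furan, C5-C8 and C2-C1 each drop to a single bond, and C8-C2 rises to a double bond. New in `CS[C@@:5]12[CH:8]=[CH:2][C@@H:1]([O:6][C@@H:3]1c1cccs1)O2` is a six-membered ring of C5, C3, O6, C1, C2 and C8, bridged by the furan oxygen. C5 now bears sulfur, that oxygen, C8 and C3; C1 bears two oxygens, C2 and a hydrogen; C3 bears O6, C5, the thienyl ring and a hydrogen.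

In this class two molecules meet at the saddle point; its barriers here are measured from the separated molecules, at B3LYP-D3(BJ)/def2-SVP, gas phase, on that level's own geometries and harmonic frequencies. The path computed for this step runs through the exo saddle point. A barrier with zero-point energy is the electronic barrier plus the change in the energy that vibrations retain at absolute zero. A correction of +1.3 kcal/mol leads from this step's barrier of 25.0 kcal/mol in electronic energy to 26.3 kcal/mol with zero-point energy. Counted over 630 of the class's steps, the correction has a median of +2.0 kcal/mol; the middle four fifths reach from +1.4 kcal/mol to +2.5 kcal/mol; the step told here lies under that range. On a further step of the class add 2.0 kcal/mol to the electronic barrier and keep a margin of 0.6 kcal/mol: that held in at least four of five counted steps. 25.0 kcal/mol plus 2.0 kcal/mol makes 27.0 kcal/mol; computed: 26.3 kcal/mol; the gap, 0.7 kcal/mol, lies outside the margin.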